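The ether `C[C:2]([O:8][C@@H:6](c1ccc(C#N)cc1)[CH:9]=[CH2:3])=[CH2:5]` carries a 4-cyanophenyl ring on C6, the carbon that also holds O8 and the vinyl carbon C9. The ether `C[C:2]([O:8][C@@H:6](c1ccco1)[CH:9]=[CH2:3])=[CH2:5]` carries a 2-furyl ring at that place, and the rest of the two molecules is drawn alike: O8 leads to C2, which bears a methyl group and the methylene end C5. For the 4-cyanophenyl member the reaction is `C[C:2]([O:8][C@@H:6](c1ccc(C#N)cc1)[CH:9]=[CH2:3])=[CH2:5]>>C[C:2](=[O:8])[CH2:5][CH2:3]/[CH:9]=[CH:6]\c1ccc(C#N)cc1`, and the 2-furyl member is drawn in the same way. C5-C3 forms and O8-C6 breaks. C2-O8 and C6-C9 each rise to a double bond, while C5-C2 and C9-C3 each drop to a single bond. The varied group therefore stands directly on an atom that loses a bond.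

The forecaster pictured O8-C6 cleavage running somewhat ahead of C5-C3 formation. The forecaster reasoned that C6 would then carry partial positive charge and some radical character at the transition state. It expected the 2-furyl ring to stabilise such a centre through its ring oxygen and to conjugate with the forming C6-C9 double bond. It thought that the 4-cyanophenyl ring would destabilise positive charge at C6 by withdrawing electrons. The forecaster concluded that the 2-furyl member should have the lower barrier by a clear margin.

Here the level is ωB97M-V/def2-TZVP//B3LYP-D3(BJ)/def2-SVP in the gas phase, energies are told in electronic energy and a barrier is measured from the reactant at its lowest located minimum, save where something else is named. For the order of the two members, the blind forecast that the 2-furyl member would have the lower barrier holds: the barrier in electronic energy above the reactant at its lowest located minimum at ωB97M-V/def2-TZVP//B3LYP-D3(BJ)/def2-SVP in the gas phase for the 2-furyl member, 30.6 kcal/mol, is lower than that for the 4-cyanophenyl member, 32.3 kcal/mol. The blind forecast of 3.0 kcal/mol for the gap by which the 2-furyl member would lie below the other, both barriers taken in electronic energy above the reactant at its lowest located minimum at ωB97M-V/def2-TZVP//B3LYP-D3(BJ)/def2-SVP in the gas phase, came out 1.3 kcal/mol too large, which counts as a hit. The barrier in electronic energy above the reactant at its lowest located minimum at ωB97M-V/def2-TZVP//B3LYP-D3(BJ)/def2-SVP in the gas phase of the 4-cyanophenyl member lies 1.7 kcal/mol above that of the 2-furyl member.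

In each computed transition state the reacting atoms form a chair ring of six atoms. By bond order is meant the Wiberg bond order in the IAO basis, by charge the IAO charge, at B3LYP-D3(BJ)/def2-SVP. The bond to ask about at this point is O8-C6, on the carbon that bears the changed group. The optimised structures have O8-C6 measuring 1.93 Å at the transition state of the 4-cyanophenyl member and O8-C6 measuring 1.96 Å at the transition state of the 2-furyl member. The new bond at the other side of the ring is C5-C3. C5-C3 at the transition state of the 2-furyl member, 2.55 Å, is longer than that bond at the transition state of the 4-cyanophenyl member, 2.45 Å. Within the 4-cyanophenyl member, at the transition state of the 4-cyanophenyl member, C5-C3 is less advanced than O8-C6. Within the 2-furyl member, at the transition state of the 2-furyl member, O8-C6 is further along than C5-C3. Along the path, the transition state of the 4-cyanophenyl member is central, while the transition state of the 2-furyl member is early. On the reacting atoms, the two members are about the same in the charge on C5, the charge on O8, the charge on C6 and the charge on C3, all at the transition state. At the end of the step, the reaction energy in electronic energy between the reactant and the product, each at its lowest located minimum at ωB97M-V/def2-TZVP//B3LYP-D3(BJ)/def2-SVP in the gas phase for the 2-furyl member, -24.1 kcal/mol, is lower than that for the 4-cyanophenyl member, -20.9 kcal/mol.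

Does the C5-C3 distance go along with the barrier here?

In this pair the lower barrier in electronic energy above the reactant at its lowest located minimum at ωB97M-V/def2-TZVP//B3LYP-D3(BJ)/def2-SVP in the gas phase goes with the longer C5-C3 distance at the transition state.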